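Both paths start from the same pair of molecules, `CC[N:9]=[N+:4]=[N-:5]` and `CC/[CH:7]=[CH:1]/C`, and both end in a ring of five atoms. The azide is a chain of three nitrogens: N9 carries the ethyl group, N4 stands in the middle with a formal positive charge, and N5 is the terminal atom with a formal negative charge. The alkene has two carbons joined by a double bond, with C1 carrying a methyl group and C7 carrying an ethyl group, and these two groups are drawn trans across C1-C7.

Each end of the nitrogen chain must bond to one alkene carbon. Two bonds form on each path, and none is drawn as breaking outright. The drawn changes to the old bonds are shared as well: C1-C7 drops to a single bond, and N9-N4 drops to a single bond. In either product the ring runs through N9, N4 and N5 and then the two former alkene carbons. N9 there carries its ethyl group, N4 and one ring carbon, each alkene carbon keeps its hydrogen and its alkyl group, and no formal charge remains.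

The fork lies in which end of the chain meets which carbon. Path 1 is drawn as `CC[N:9]=[N+:4]=[N-:5].CC/[CH:7]=[CH:1]/C>>CC[N:9]1[N:4]=[N:5][C@@H:7](CC)[C@@H:1]1C`: N9-C1 forms and N5-C7 forms. Its product, `CC[C@@H:7]1[N:5]=[N:4][N:9](CC)[C@H:1]1C`, has the methyl-bearing carbon next to N9 and the ethyl-bearing carbon next to N5. Path 2 is drawn as `CC[N:9]=[N+:4]=[N-:5].CC/[CH:7]=[CH:1]/C>>CC[N:9]1[N:4]=[N:5][C@@H:1](C)[C@@H:7]1CC`: N9-C7 forms and N5-C1 forms. Its product, `CC[C@H:7]1[C@H:1](C)[N:5]=[N:4][N:9]1CC`, has the ethyl-bearing carbon next to N9 and the methyl-bearing carbon next to N5. The two products are isomers, and the two alkene carbons they arise from differ by a methyl against an ethyl group.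

Several questions are open. How far have the new bonds come at each transition state? How high does each transition state stand? Do the two barriers part, and do the two products differ in energy?

At the transition state of either path the reacting atoms form a ring of five atoms. The new bonds are followed through their bond orders, and the bond orders are of Wiberg's kind, in the IAO basis, at B3LYP-D3(BJ)/def2-SVP. In the pairing of N9 with the methyl-bearing carbon, N9-C1 has made 32% of its change in bond order at the transition state of path 1, and N5-C7 has made 36% of its change in bond order. In the swapped pairing, N9-C7 has made 32% of its change in bond order at the transition state of path 2, and N5-C1 has made 36% of its change in bond order. As for the position of these saddle points along the way, the transition state is early in both paths. Set side by side, the two paths are about the same in the mean share of their change in bond order that the two forming bonds have made and the synchronicity, all at the transition state.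

The height of each saddle point comes next. What follows is electronic energy at ωB97M-V/def2-TZVP on geometries from B3LYP-D3(BJ)/def2-SVP in the gas phase, with each barrier counted from the separated molecules, wherever nothing else is named. In the calculation, the barrier in electronic energy above the separated molecules at ωB97M-V/def2-TZVP//B3LYP-D3(BJ)/def2-SVP in the gas phase on path 1, 20.9 kcal/mol, and that on path 2, 20.8 kcal/mol, are about the same. Put as a gap, the barrier in electronic energy above the separated molecules at ωB97M-V/def2-TZVP//B3LYP-D3(BJ)/def2-SVP in the gas phase of path 2 and that of path 1 lie 0.1 kcal/mol apart, which counts as about the same. For the verdict between the two, path 2 and path 1 lie too close to name a winner.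

The fork also ends in two different ring products, and their energies are the next question. For these products, the calculation finds that the reaction energy in electronic energy between the separate, relaxed molecules of the two sides at ωB97M-V/def2-TZVP//B3LYP-D3(BJ)/def2-SVP in the gas phase on path 1, -32.9 kcal/mol, and that on path 2, -32.4 kcal/mol, are about the same. A final look returns to the two barriers, now at the level that supplied the geometries, where the calculation has it that the barrier in electronic energy above the separated molecules at B3LYP-D3(BJ)/def2-SVP in the gas phase on path 1, 14.4 kcal/mol, and that on path 2, 14.4 kcal/mol, are about the same.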